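`C[c:5]1[n:4][n:7][n:8](-c2ccccc2C2CCC2)[n:3]1`

Student: How much does the barrier of this tetrazole step differ from one level of theory to another?

Tutor: Let us begin with the structures. The tetrazole ring has five atoms: C5, N4, N7, N8 and N3. C5 carries a methyl group and has N4 and N3 as its ring neighbours. N8 carries a benzene ring and has N7 and N3 as its ring neighbours. On that benzene ring, the carbon next to the one bonded to N8 carries a cyclobutyl group.

The step as drawn is `C[c:5]1[n:4][n:7][n:8](-c2ccccc2C2CCC2)[n:3]1>>C[C:5]#[N+:3][N-:8]c1ccccc1C1CCC1.[N:4]#[N:7]`. The step drawn here, read from left to right, is a loss of dinitrogen from a 2-substituted tetrazole to a nitrile imine. On the right, C5 is triple-bonded to N3, and N3 is joined to N8. N3 has a positive formal charge and N8 a negative one. N4 and N7 leave as a molecule of dinitrogen. So C5-N4 breaks and N8-N7 breaks, two bonds in all.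

The saddle point and the minima on both sides were optimised at B3LYP-D3(BJ)/def2-SVP. Every other level that we meet is a single point on those structures. This leaves three questions. How high is the barrier at the geometry's own level? What does each single point give? How far does each of those values stand from the first one?

Energies are given in electronic energy at B3LYP-D3(BJ)/def2-SVP in the gas phase and a barrier is counted from the reactant at its lowest located minimum, unless something else is named. The calculation gives a barrier that comes to 37.4 kcal/mol above the reactant at its lowest located minimum, in electronic energy at B3LYP-D3(BJ)/def2-SVP in the gas phase. A single point with another basis set yields a barrier that comes to 37.1 kcal/mol above the reactant at its lowest located minimum, in electronic energy at B3LYP-D3(BJ)/6-31G(d)//B3LYP-D3(BJ)/def2-SVP in the gas phase. The next single point, with a different method and basis set, comes out with a barrier that comes to 44.8 kcal/mol above the reactant at its lowest located minimum, in electronic energy at M06-2X/def2-TZVP//B3LYP-D3(BJ)/def2-SVP in the gas phase. The remaining one, again with a different method and basis set, returns a barrier that comes to 46.2 kcal/mol above the reactant at its lowest located minimum, in electronic energy at ωB97X-D/6-311+G(d,p)//B3LYP-D3(BJ)/def2-SVP in the gas phase.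

What about the energy between the two sides of the step? Starting from the geometry's own level, the calculation reports a reaction energy that comes to 20.3 kcal/mol between the separate, relaxed molecules of the two sides, in electronic energy at B3LYP-D3(BJ)/def2-SVP in the gas phase. Next comes a reaction energy that comes to 22.7 kcal/mol between the separate, relaxed molecules of the two sides, in electronic energy at B3LYP-D3(BJ)/6-31G(d)//B3LYP-D3(BJ)/def2-SVP in the gas phase. The third value is a reaction energy that comes to 17.2 kcal/mol between the separate, relaxed molecules of the two sides, in electronic energy at M06-2X/def2-TZVP//B3LYP-D3(BJ)/def2-SVP in the gas phase. The fourth is a reaction energy that comes to 23.5 kcal/mol between the separate, relaxed molecules of the two sides, in electronic energy at ωB97X-D/6-311+G(d,p)//B3LYP-D3(BJ)/def2-SVP in the gas phase.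

Now back to your question, with the barriers taken in the same order. Begin with the other basis set: set against B3LYP-D3(BJ)/def2-SVP, B3LYP-D3(BJ)/6-31G(d)//B3LYP-D3(BJ)/def2-SVP moves the barrier, counted from the reactant at its lowest located minimum, by 0.3 kcal/mol: the two values count as about the same; both barriers are in electronic energy in the gas phase. With a different method and basis set, set against B3LYP-D3(BJ)/def2-SVP, M06-2X/def2-TZVP//B3LYP-D3(BJ)/def2-SVP raises the barrier, counted from the reactant at its lowest located minimum, by 7.4 kcal/mol; both barriers are in electronic energy in the gas phase. And for the remaining single point, set against B3LYP-D3(BJ)/def2-SVP, ωB97X-D/6-311+G(d,p)//B3LYP-D3(BJ)/def2-SVP raises the barrier, counted from the reactant at its lowest located minimum, by 8.8 kcal/mol; both barriers are in electronic energy in the gas phase.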